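Notes to self on a pair that differs in one group. The enal `C=CC=O` is the same in both reactions. Its partner is an amide: `CC(N)=O` in the methyl member, `NC=O` in the hydrogen member. The full labelled reaction of the methyl member is `C=[CH:7][CH:5]=O.C[C:9](N)=[O:3]>>C=[CH:7][C@:9](C)(N)[O:3][CH:5]=O`. The varied group sits directly on C9, the amide carbonyl carbon. C9 also carries the amino group and the double bond to O3. On the enal side, C7 is the vinyl carbon next to the formyl carbon C5.

Reading the drawn structures: C9-C7 forms, O3-C5 forms, C5-C7 breaks, and C9-O3 drops to a single bond. The four reacting atoms make a ring of four at the saddle point. The product is one molecule, `C=[CH:7][C@:9](C)(N)[O:3][CH:5]=O` or `C=[CH:7][C@H:9](N)[O:3][CH:5]=O`, with C9 bearing four substituents.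

What would one expect from the change? The forecaster reasoned that a methyl group feeds electron density into C9 and should make it a poorer acceptor for C7. It also thought that the methyl group would be pushed toward the vinyl and formyl units in the tight ring, which should cost extra energy. Both effects were expected to point the same direction, with the hydrogen-bearing amide expected to have the easier climb.

Now the energies, and the convention for them: what follows is electronic energy at B3LYP-D3/TZVP in the gas phase wherever nothing else is named, with each barrier counted from the separate reactants, each as the data set optimised it on its own. The energies are the RGD1 data set's own, at B3LYP-D3/TZVP; the set assigned each saddle point to its reaction with a trained classifier and reports no path followed from any of them at a DFT level; bond orders and charges are ours, at B3LYP-D3(BJ)/def2-SVP on the data set's geometries. For the two climbs, the calculation gives this result: the barrier in electronic energy at B3LYP-D3/TZVP in the gas phase (above the separate reactants, each as the data set optimised it on its own) of the methyl member and that of the hydrogen member lie 0.3 kcal/mol apart, which counts as about the same. On the ranking of the two members: the blind forecast that the hydrogen member would have the lower barrier does not hold: the barrier in electronic energy at B3LYP-D3/TZVP in the gas phase (above the separate reactants, each as the data set optimised it on its own) for the hydrogen member, 63.8 kcal/mol, and that for the methyl member, 64.1 kcal/mol, are about the same.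

Next, the saddle points themselves. A word on definitions: the bond orders are of Wiberg's kind, in the IAO basis and the charges are IAO charges, at B3LYP-D3(BJ)/def2-SVP on the data set's geometries. The group stands on C9. The bond to ask about is C9-C7, set against O3-C5. According to the calculation, at the transition state of the methyl member, C9-C7 is less advanced than O3-C5, and at the transition state of the hydrogen member, C9-C7 is less advanced than O3-C5. On position, the calculation finds that the transition state is central in both members. Going through the remaining quantities side by side, the two members are about the same in the share of its change in bond order that C9-C7 has made, the share of its change in bond order that O3-C5 has made, the share of its change in bond order that C5-C7 has made, the charge on C7, the charge on C5 and the charge on O3, all at the transition state. The one reacting atom that stands apart is C9 itself: the charge on C9 at the transition state of the methyl member, 0.43 e, is more positive than that at the transition state of the hydrogen member, 0.29 e. Finally the product side, where the calculation says that the reaction energy in electronic energy at B3LYP-D3/TZVP in the gas phase (between the molecules of the two sides, each as the data set optimised it on its own) for the hydrogen member, -2.1 kcal/mol, and that for the methyl member, -2.0 kcal/mol, are about the same.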